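Which bonds are made and broken in `CCC[C@H:8]([CH3:2])[S@:7](C)=[O:6]>>CCC[CH:8]=[CH2:2].C[S:7][OH:6]`?

The step drawn here, read from left to right, is a sulfoxide syn elimination.

H2-O6 has to be made, and H2-C2 and C8-S7 have to be broken. H2 passes from C2 to O6, and S7 leaves C8. C2-C8 rises to a double bond. The reactant is one molecule, a sulfoxide: S7 carries a methyl group, O6 through a drawn double bond, and C8. C8 is a stereocentre bearing a propyl chain, one hydrogen and C2, and S7 is drawn as a stereocentre too. C2 is a methyl group in the reactant, with H2 among its three hydrogens. Two molecules stand on the product side. One is an alkene, with a propyl chain on C8 and a terminal methylene at C2. The other is methanesulfenic acid, in which S7 bears a methyl group and a single bond to O6, and O6 carries the former H2.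

The energies are electronic, in the gas phase; by reaction energy is meant the difference between the separate, relaxed molecules of the two sides; both levels are run on one set of geometries, from B3LYP-D3(BJ)/def2-SVP. The reaction energy of this step is 13.7 kcal/mol at B3LYP-D3(BJ)/def2-SVP, 19.4 kcal/mol at B3LYP-D3(BJ)/def2-TZVP: a shift of +5.7 kcal/mol. Among the 87 steps counted for this class, the median shift is +5.3 kcal/mol, with eight of ten between +2.9 kcal/mol and +6.2 kcal/mol; this step, one of those counted, lies inside that span. On a further step of the class, add 5.3 kcal/mol to its reaction energy at B3LYP-D3(BJ)/def2-SVP to estimate the one at B3LYP-D3(BJ)/def2-TZVP, with a margin of 2.4 kcal/mol, that span's farthest reach from its median; that margin is on the change of level alone. For this step the rule yields 13.7 kcal/mol plus 5.3 kcal/mol, that is 19.0 kcal/mol; at B3LYP-D3(BJ)/def2-TZVP the calculation gives 19.4 kcal/mol; 0.4 kcal/mol apart, inside the margin.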